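The forecaster could see the two drawn structures, the list of bonds that change, the method and the medium; no energy, no length and no bond order of the calculation was at hand. The reactant is `C=C/C=C\[C@H](C)c1cccc(F)c1`, and with its labels it reads `C[C@H:5](c1cccc(F)c1)/[CH:6]=[CH:1]\[CH:2]=[CH2:8]`. C5 is a saturated carbon that carries a methyl group, a fluorinated aryl ring, the hydrogen H5 and the chain that runs through C6, C1 and C2 to the terminal methylene carbon C8. In the product `[CH3:8]/[CH:2]=[CH:1]\[CH:6]=[C:5](/C)c1cccc(F)c1` the hydrogen stands on C8, which has become a methyl carbon. H5-C5 breaks and H5-C8 forms. In the drawing, C5-C6 rises to a double bond and C6-C1 drops to a single bond. Likewise C1-C2 rises to a double bond, and C2-C8 drops to a single bond. The double bonds of the diene have each moved one place along the chain, and the new one at C5 adjoins the aryl ring.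

The forecaster reasoned that this is a thermal shift of hydrogen across a diene, passing through a cyclic array made of the five carbons and the migrating hydrogen. It pictured the hydrogen roughly midway between the two carbon ends at the saddle point, and the transition state was therefore expected to be central. Both distances to the hydrogen should then lie near the values of a symmetric hydrogen transfer. The forecaster thought that the gain on the product side would leave the breaking bond to C5 a shade less stretched, so that this distance was expected to be the shorter of the two. On the barrier, the forecaster judged shifts of this kind to be intrinsically demanding. It reasoned that the aryl group would offer only limited help to a migrating hydrogen. The forecaster assumed that the lowest reactant minimum would be an extended conformer, so that some conformational cost should come on top. Against this, the tertiary and benzylic position of C5 was expected to take something off the barrier of an unsubstituted pentadiene.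

The geometry of the saddle point comes before any energy. At the start of the path, the optimised structure has H5-C5 at 1.10 Å at the reactant end of the path. At the saddle point the hydrogen is found with H5-C5 at 1.42 Å at the transition state. For this breaking bond, the forecast of 1.40 Å for H5-C5 is 0.02 Å shorter than the calculated value and counts as a hit. The other contact of the hydrogen is the new one to the methylene carbon, and the calculation places H5-C8 at 1.43 Å. The forecast of 1.45 Å for H5-C8 is 0.02 Å longer than the calculated value and counts as a hit. When the transfer is complete, the path ends with H5-C8 at 1.10 Å at the product end of the path.

Lengths tell where the hydrogen is; bond orders tell how the bonding has been shared out. Here the bond orders are of Wiberg's kind, in the IAO basis and the charges are IAO charges, at B3LYP-D3(BJ)/def2-SVP. The migrating hydrogen shows a bond order of 0.45 for H5-C5 at the transition state and a bond order of 0.46 for H5-C8. Along the carbon chain the saddle point has a bond order of 1.26 for C5-C6, a bond order of 1.51 for C6-C1 and a bond order of 1.41 for C1-C2. The chain closes at the methylene end with a bond order of 1.41 for C2-C8. Counted as progress, H5-C5 stands at 52% of its change in bond order, and H5-C8 stands at 47% of its change in bond order. On average the two forming and breaking bonds stand at 49% of their change in bond order. The six changes are described by a synchronicity of 0.96 at the transition state, and the path has a single stage. On the position of the saddle point along the path, the blind forecast that the transition state would be central holds: this is a central transition state.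

The remaining question is how high this saddle point lies. Throughout, energies are given in electronic energy at M06-2X/def2-TZVP//B3LYP-D3(BJ)/def2-SVP in the gas phase, unless something else is named, and a barrier is counted from the reactant at its lowest located minimum. Between the two ends of the step the computed balance is a -5.9 kcal/mol reaction energy in electronic energy between the separate, relaxed molecules of the two sides at M06-2X/def2-TZVP//B3LYP-D3(BJ)/def2-SVP in the gas phase. The climb to the saddle point comes out as a barrier in electronic energy above the reactant at its lowest located minimum at M06-2X/def2-TZVP//B3LYP-D3(BJ)/def2-SVP in the gas phase that comes to 36.1 kcal/mol. Set against that height, the blind forecast of 33.0 kcal/mol for the barrier in electronic energy above the reactant at its lowest located minimum at M06-2X/def2-TZVP//B3LYP-D3(BJ)/def2-SVP in the gas phase lies 3.1 kcal/mol under the calculated value.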